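`CC(=O)[N-:7][N+:8](C)=[CH2:4].CC(=O)O[CH:6]=[CH2:9]`

What has to be made and broken at C4, C6, N7 and C9 in `CC(=O)[N-:7][N+:8](C)=[CH2:4].CC(=O)O[CH:6]=[CH2:9]>>CC(=O)O[C@@H:6]1[CH2:4][N:8](C)[N:7](C(C)=O)[CH2:9]1`?

The step drawn here, read from left to right, is a 1,3-dipolar cycloaddition of an azomethine imine to an alkene.

Start with the two new bonds on the product side: C4-C6 forms, and N7-C9 forms. Each of them joins one reactant to the other. C4-N8 drops to a single bond, and C6-C9 drops to a single bond; no atom leaves its partner. On the left, one reactant is an open chain that ends in a methylene carbon, C4, double-bonded to N8. N8 carries a methyl group and the formal positive charge. Its neighbour N7 carries an acetyl group and the formal negative charge. The other reactant is vinyl acetate: C6 is the alkene carbon that bears the acetoxy oxygen and one hydrogen, and C9 is the methylene end of the alkene. On the right stands a single neutral molecule built on a five-membered ring of C6, C4, N8, N7 and C9, in which the two nitrogens are neighbours and C4 and C9 are ring methylene groups. The acetoxy group on C6 stands on a ring carbon drawn as a stereocentre.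

A reaction energy is the difference between the separate, relaxed molecules of the two sides; both levels are run on one set of geometries, from B3LYP-D3(BJ)/def2-SVP; all energies are electronic energies in the gas phase. From B3LYP-D3(BJ)/def2-SVP to ωB97M-V/def2-TZVP this step's reaction energy goes from -48.3 kcal/mol to -50.6 kcal/mol: a shift of -2.3 kcal/mol. Within the class, over 238 counted steps, the shift has its median at -1.9 kcal/mol; -2.9 kcal/mol to -0.7 kcal/mol holds eight of ten; among those counted, this step lies inside that span. With a further step of this class in hand, take 1.9 kcal/mol off its reaction energy at B3LYP-D3(BJ)/def2-SVP to estimate the one at ωB97M-V/def2-TZVP, give or take 1.2 kcal/mol, as far as that span reaches from the median; what the margin covers is the shift's spread among the counted steps, not the error of either level. Applied to this step, the rule turns -48.3 kcal/mol into -50.2 kcal/mol (less 1.9 kcal/mol); the value computed at ωB97M-V/def2-TZVP is -50.6 kcal/mol; the difference, 0.4 kcal/mol, is inside the margin.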